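Every atom keeps its neighbours on both sides of the step, and the start and the end of each molecule carry one and the same drawing. Behind both energies and geometries stands OrbMol v2 (a neural network potential). `c1cc(ccc1)C[C@@:8]1([O:3]C(N([C@@H](c2ccccc2)C)C1=O)=O)[C:6]([NH:2][c:4]1[cH:7]cccc1Cl)=[O:1]`, case A, holds its amide carbonyl carbon C6 on C8, a member of a five-membered ring that also contains O3, a ring nitrogen and two further carbonyl groups. C8 carries a benzyl group as well, and the ring nitrogen carries a phenylethyl group. N2 bears H2 and the aryl carbon C4, whose ring has a chlorine on the carbon next to C4. `CC1(C([C:12](=[O:9])[NH:10][c:11]2cccc(Cl)c2)=C(O)c2ccccc2S1)C`, case B, holds its amide carbonyl carbon C12 on an alkene carbon of a six-membered ring fused to a benzene ring; that ring also contains a sulfur atom, a carbon with two methyl groups, and a carbon with a hydroxy group beside the amide-bearing carbon. N10 bears H10 and the aryl carbon C11, and its chlorine stands one ring carbon further out than in case A. In each the step is a rotation about the bond from carbon to nitrogen of an N-aryl amide. At the moving part both molecules carry one hydrogen and one chlorinated aryl ring on nitrogen, and one oxygen on the carbonyl carbon. The difference there lies on the carbonyl side: C6 is attached to a saturated carbon bearing O3, whereas C12 is attached to an alkene carbon whose neighbour bears the hydroxy group. These molecules differ in more than the groups next to the axis. The sulfur ring belongs to case B alone, and the benzyl and phenylethyl groups belong to case A alone. The side of O1 of case A is held by C4 in the starting form and by H2 in the final form. The zero is the first minimum, in gas-phase electronic energy. The rotation demands a 15.9 kcal/mol barrier for case A. One starting conformer of each molecule was followed. Counted from the start, the final form of case A is 4.2 kcal/mol higher, and its final form faces 11.7 kcal/mol for the reverse step of case A. C6-N2 of case A moves from 1.36 Å through 1.44 Å at the top of the barrier to 1.37 Å. At the top of the barrier the angle sum at N2 of case A comes to about 340°; it is 360° in the starting form and 358° in the final form. C6-O1 of case A goes from 1.21 Å in the starting form to 1.19 Å at the top of the barrier and to 1.21 Å in the final form. The contact H2···O3 of case A is 2.1 Å in the starting form, 3.7 Å at the top of the barrier and 3.8 Å in the final form. Two torsions follow the turn itself. In the starting form the torsion angle O1-C6-N2-H2 of case A is about -175°, at the top of the barrier 65°, in the final form about 5°. In the starting form the torsion O1-C6-N2-C4 of case A is about 0°, at the top of the barrier -68°, in the final form about 170°. At the top of the barrier C4 and H2 of case A straddle the carbonyl plane and lean toward O1. The departure from flat about N2-C4 of case A is about 10° in the starting form, about 30° at the top of the barrier and about 80° in the final form. The potential imitates ωB97M-V with def2-TZVPD. C8-C6 of case A turns as well on the way, and N2-C4 of case A turns as well on the way. In case B, O9, N10, C11 and H10 take the places of O1, N2, C4 and H2. The side of O9 of case B is held by C11 in the starting form and by H10 in the final form. The rotation there requires a climb of 10.5 kcal/mol to the saddle point for case B. Each molecule has a single computed saddle point here, and others may exist. The second minimum of case B sits 4.1 kcal/mol above the first. C12-N10 of case B is 1.36 Å in the starting form, 1.44 Å at the top of the barrier and 1.38 Å in the final form. N10-C11 of case B turns as well on the way. Case B passes over a barrier 5.4 kcal/mol lower than that of case A.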